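`Br[C:8]#[N+:7][O-:6].CC[C:2](C(C)(C)C)=[S:1]`

Which molecules meet in this step, and which bonds between their labelled atoms are new or gone on the product side? Bromine sits on C8 of `Br[C:8]#[N+:7][O-:6]`, C8 is triply bonded to N7, and N7 carries O6, with a formal positive charge on N7 and a formal negative charge on O6. Beside it stands `CC[C:2](C(C)(C)C)=[S:1]`, a thioketone: C2 is doubly bonded to S1 and carries an ethyl group and a carbon bearing three methyl groups. On the right stands `CC[C@@:2]1(C(C)(C)C)[O:6][N:7]=[C:8](Br)[S:1]1`, one molecule with a ring of five atoms: C2, O6, N7, C8 and S1. As drawn, from left to right, this step is a 1,3-dipolar cycloaddition of a nitrile oxide to a thiocarbonyl group. Two bonds form, C8-S1 and O6-C2, and each joins an end of the nitrile oxide to an end of the thiocarbonyl group. S1 binds the carbon that carries bromine, and O6 binds the carbon that carries the two alkyl groups. S1-C2 drops to a single bond. C8-N7, triple on the left, is a double bond on the right. The formal charges on N7 and O6 are absent from the product. C2 has four different substituents in the product and is drawn with one defined configuration. The comparison is of electronic energies in the gas phase; each reaction energy is taken between the separate, relaxed molecules of the two sides; only the level of the energy changes: the geometries are those of B3LYP-D3(BJ)/def2-SVP. This step's reaction energy is -48.2 kcal/mol at B3LYP-D3(BJ)/def2-SVP and -55.2 kcal/mol at ωB97M-V/def2-TZVP: a shift of -7.0 kcal/mol. For this class (71 counted steps), the shift has a median of -7.5 kcal/mol, eight of ten from -9.4 kcal/mol to -6.5 kcal/mol; this step, one of those counted, lies inside that span. Given a further step of the class, take 7.5 kcal/mol off the value at B3LYP-D3(BJ)/def2-SVP, and the result estimates its reaction energy at ωB97M-V/def2-TZVP, give or take 1.9 kcal/mol (how far the span above reaches from its median); that margin is on the change of level alone. Applied to this step, the rule turns -48.2 kcal/mol into -55.7 kcal/mol (less 7.5 kcal/mol); at ωB97M-V/def2-TZVP the calculation gives -55.2 kcal/mol, a gap of 0.5 kcal/mol, inside the margin.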